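In the open-chain reactant `[H]/[N:6]=[NH+:7]\[C:8](N)=[N:2]/[C-:4](C)C` the carbon C4 carries two methyl groups and a formal negative charge, and its one further neighbour is the nitrogen N2. N2 is drawn with a double bond to C8, and C8 bears an amino group of its own. On the other side of C8 stands N7, drawn with a hydrogen atom and a formal positive charge, and N7 is doubly bonded to the terminal nitrogen N6, which also holds one hydrogen atom.

What has to happen to reach the product `C[C:4]1(C)[NH:6][NH:7][C:8](N)=[N:2]1`? The two ends of the chain meet: C4-N6 forms. That joins C4, N2, C8, N7 and N6 into a five-membered ring. The formal charges of the drawn reactant are gone in the drawn product. N6-N7 drops to a single bond, and each of these two nitrogens keeps its hydrogen atom. The amino group stays on C8 and the two methyl groups stay on C4.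

At which level were the structures of this step found? The saddle point and the minima on its two sides were optimised at B3LYP-D3(BJ)/def2-SVP in the gas phase. Each further level enters as a single-point energy on those same structures.

How high is the barrier of this ring closure, and how far does the number differ from level to level? What does each level give for the energy of the whole step? Before any energy is named, the convention: energies are given in electronic energy at B3LYP-D3(BJ)/def2-SVP in the gas phase, unless something else is named, and a barrier is counted from the minimum at the reactant end of the path.

The shifts come before the barriers, beginning with the level that keeps the basis set of the geometry. In the calculation, going from B3LYP-D3(BJ)/def2-SVP to B3LYP/def2-SVP//B3LYP-D3(BJ)/def2-SVP, in electronic energy in the gas phase, moves the barrier, counted from the minimum at the reactant end of the path, by 0.1 kcal/mol, which counts as about the same.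

What does the next level do, with its other basis set? Here going from B3LYP-D3(BJ)/def2-SVP to M06-2X/def2-TZVP//B3LYP-D3(BJ)/def2-SVP, in electronic energy in the gas phase, moves the barrier, counted from the minimum at the reactant end of the path, by 0.5 kcal/mol, which counts as about the same.

And the remaining level? For this one, going from B3LYP-D3(BJ)/def2-SVP to ωB97M-V/def2-TZVP//B3LYP-D3(BJ)/def2-SVP, in electronic energy in the gas phase, moves the barrier, counted from the minimum at the reactant end of the path, by 0.6 kcal/mol, which counts as about the same.

Now the barriers themselves, in the same order of levels. For the closure of the ring, on the geometries optimised at B3LYP-D3(BJ)/def2-SVP, the saddle point's and those of the minima on both sides, the barrier in electronic energy above the minimum at the reactant end of the path in the gas phase comes to 10.0 kcal/mol at B3LYP-D3(BJ)/def2-SVP, 10.1 kcal/mol at B3LYP/def2-SVP, 10.5 kcal/mol at M06-2X/def2-TZVP and 9.4 kcal/mol at ωB97M-V/def2-TZVP.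

What remains is the energy between the two ends of the path. At the geometry's own level the computed result is a reaction energy of -36.4 kcal/mol in electronic energy between the minima at the two ends of the path at B3LYP-D3(BJ)/def2-SVP in the gas phase. The single point on the same basis set yields a reaction energy of -36.2 kcal/mol in electronic energy between the minima at the two ends of the path at B3LYP/def2-SVP//B3LYP-D3(BJ)/def2-SVP in the gas phase. Next stands a reaction energy of -43.9 kcal/mol in electronic energy between the minima at the two ends of the path at M06-2X/def2-TZVP//B3LYP-D3(BJ)/def2-SVP in the gas phase. The list closes with a reaction energy of -46.5 kcal/mol in electronic energy between the minima at the two ends of the path at ωB97M-V/def2-TZVP//B3LYP-D3(BJ)/def2-SVP in the gas phase.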